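What do we actually mean when we say "the barrier" of this step?

Let us begin with the drawing: `C[C:9]1=[C:6](c2ccco2)[CH2:2][C:1](=O)[O:5][CH2:8]1>>C[C:9]([C:6](c1ccco1)=[CH2:2])=[CH2:8].O=[C:1]=[O:5]`. The reactant is a six-membered ring with one oxygen in it. C1 carries the carbonyl oxygen and is bonded to the ring oxygen O5. C9 carries a methyl group and C6 carries the furan ring, and these two atoms share the double bond of the ring. C2 and C8 are the two methylene positions: C2 links C6 to C1, and C8 links C9 to O5.

The step drawn here, read from left to right, is a retro-hetero-Diels-Alder loss of carbon dioxide from a 3,6-dihydro-2-pyranone to a diene.

Now read the changes off the two sides. Two bonds break, C2-C1 and C8-O5. C2-C6 rises to a double bond, and C9-C8 rises to a double bond. O5-C1 rises to a double bond inside carbon dioxide, while C6-C9 drops to a single bond.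

So what stands open? How high does the saddle point of this change lie? From which starting point is that height taken? And how far does the answer move when the method changes on the same geometries?

To talk about energies at all, we need a convention: what follows is electronic energy at ωB97M-V/def2-TZVP on geometries from B3LYP-D3(BJ)/def2-SVP in the gas phase wherever nothing else is named, with each barrier counted from the reactant at its lowest located minimum. On that footing the step carries a barrier of 43.9 kcal/mol in electronic energy above the reactant at its lowest located minimum at ωB97M-V/def2-TZVP//B3LYP-D3(BJ)/def2-SVP in the gas phase.

Next comes the starting point. The left side holds one molecule. The path from the saddle point runs down to a minimum at its reactant end, and that minimum is a starting point of its own. The calculation reports a barrier of 44.0 kcal/mol in electronic energy above the minimum at the reactant end of the path at ωB97M-V/def2-TZVP//B3LYP-D3(BJ)/def2-SVP in the gas phase.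

Now keep the geometries and change the method. The barrier in electronic energy above the reactant at its lowest located minimum in the gas phase, always with the saddle point and the minima on both sides as optimised at B3LYP-D3(BJ)/def2-SVP, comes to 38.0 kcal/mol at B3LYP-D3(BJ)/def2-SVP, 34.2 kcal/mol at B3LYP-D3(BJ)/def2-TZVP, 45.4 kcal/mol at M06-2X/def2-TZVP, 46.4 kcal/mol at ωB97X-D/def2-SVP and 43.9 kcal/mol at ωB97M-V/def2-TZVP.

Each of these can also be set against the level that produced the geometries. In the first comparison, going from B3LYP-D3(BJ)/def2-SVP to B3LYP-D3(BJ)/def2-TZVP//B3LYP-D3(BJ)/def2-SVP, in electronic energy in the gas phase, lowers the barrier, counted from the reactant at its lowest located minimum, by 3.8 kcal/mol. In the second, going from B3LYP-D3(BJ)/def2-SVP to M06-2X/def2-TZVP//B3LYP-D3(BJ)/def2-SVP, in electronic energy in the gas phase, raises the barrier, counted from the reactant at its lowest located minimum, by 7.4 kcal/mol. In the third, going from B3LYP-D3(BJ)/def2-SVP to ωB97X-D/def2-SVP//B3LYP-D3(BJ)/def2-SVP, in electronic energy in the gas phase, raises the barrier, counted from the reactant at its lowest located minimum, by 8.5 kcal/mol.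

That leaves the question of where the step leads. At the far end of the path stand the diene and carbon dioxide. The calculation arrives at a 1.1 kcal/mol reaction energy in electronic energy between the minima at the two ends of the path at ωB97M-V/def2-TZVP//B3LYP-D3(BJ)/def2-SVP in the gas phase. Beside it stands a 1.7 kcal/mol reaction energy in electronic energy between the minima at the two ends of the path at B3LYP-D3(BJ)/def2-SVP in the gas phase.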